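`C[N:3]=[N+:6]=[N-:9].Fc1cccc([C:5]#[CH:8])c1>>C[n:3]1[n:6][n:9][c:5](-c2cccc(F)c2)[cH:8]1`

`COC[N:3]=[N+:6]=[N-:9].Fc1cccc([C:5]#[CH:8])c1>>COC[n:3]1[n:6][n:9][c:5](-c2cccc(F)c2)[cH:8]1`

Taken from left to right as drawn, each of the two reactions is a 1,3-dipolar cycloaddition of an azide to an alkyne.

The methyl member and the methoxymethyl member start from one and the same alkyne: a terminal triple bond between C5 and C8, with a fluorophenyl ring on C5 and a hydrogen on C8. Beside it on each left-hand side stands an azide, a row of three nitrogens, N3, N6 and N9, with a formal plus charge on N6 and a formal minus charge on N9. Each right-hand side holds one molecule, built on a five-membered ring that runs N3, N6, N9, C5, C8 and back to N3.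

Two bonds are new on the right: N3-C8 forms and N9-C5 forms. The triple bond C8-C5 is gone, and those two carbons stay joined as neighbours in the ring. The two double bonds of the nitrogen row become aromatic (in the Kekulé form N3-N6 is single and N6-N9 stays double), both formal charges are gone, and the three nitrogens stay linked in a row within the ring.

One group differs. In the methyl member, N3 carries a methyl group. In the methoxymethyl member, N3 carries a methoxymethyl group: its methylene carbon is bonded to N3, and its oxygen stands two bonds from N3, with a methyl group on the oxygen's other side. On both sides of each reaction this group stands directly on N3, an atom with a bond that forms.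

Lower means more negative or less positive, and a lower member is named only where the two differ by more than 1.0 kcal/mol; a reaction energy is, for both members, the difference between the separate, relaxed molecules of the two sides, left-hand side subtracted from right-hand side; the structures of reactants and products were optimised once, at B3LYP-D3(BJ)/def2-SVP, and both levels use them; neither the kind of energy nor the medium changes: each number is an electronic reaction energy in the gas phase.

At B3LYP-D3(BJ)/def2-SVP the methyl member shows a reaction energy of -76.4 kcal/mol, the methoxymethyl member one of -75.7 kcal/mol; the two differ by 0.7 kcal/mol: too close to call.

At B3LYP-D3(BJ)/def2-TZVP, -68.2 kcal/mol is computed as the reaction energy of the methyl member, -67.1 kcal/mol as that of the methoxymethyl member, so that the methyl member lies 1.1 kcal/mol lower.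

The difference, the methoxymethyl member's reaction energy less the methyl member's, is itself a reaction energy: that of a formal exchange, the methoxymethyl member's reaction run forwards and the methyl member's run backwards.

Putting B3LYP-D3(BJ)/def2-TZVP in place of B3LYP-D3(BJ)/def2-SVP shifts the methyl member's reaction energy by +8.2 kcal/mol and the methoxymethyl member's by +8.6 kcal/mol; the difference was +0.7 kcal/mol and becomes +1.1 kcal/mol: a change of 0.4 kcal/mol.

Within the class (420 counted pairs from 327 reactions), the median shift of a reaction energy is 8.3 kcal/mol in size, the median change of a difference 0.5 kcal/mol; eight in ten differences change by 0.9 kcal/mol or less; a lower member can be named at B3LYP-D3(BJ)/def2-SVP in 264 pairs: at B3LYP-D3(BJ)/def2-TZVP the same member is lower in 236, the other in none, and the call is too close in 28; this pair is one of the pairs counted for the class.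

For a pair of the class that was not counted, the difference at B3LYP-D3(BJ)/def2-TZVP can be put equal to the one at B3LYP-D3(BJ)/def2-SVP, a rule that is off by 0.9 kcal/mol or less eight times out of ten; in 236 of the 264 ranked pairs the lower member stays the same; single reaction energies are shifted at least twice as much, 8.3 kcal/mol against 0.5 kcal/mol in the median; what is measured is the change of level, not the error of either level.

This pair: a change of 0.4 kcal/mol in the difference, within the 0.9 kcal/mol that covers eight pairs in ten; and a ranking is possible at B3LYP-D3(BJ)/def2-TZVP (the methyl member lower) but not at B3LYP-D3(BJ)/def2-SVP.

How often such an estimate holds was counted on some computed cases of the class; for further cases it may hold less often.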